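Before any number is trusted, it is worth asking what the drawing alone tells. In `[H]/[N:1]=[O+:5]/[NH-:3]` the central oxygen O5 carries a formal positive charge and sits between two nitrogen atoms. N1 is drawn doubly bonded to O5 and bears one hydrogen; N3 is drawn singly bonded to O5, bears one hydrogen and a formal negative charge. The partner is a water molecule, `[OH2:6]`, with O6 holding H6. The product is the open chain `[NH2:1][O:5][NH:3][OH:6]`, free of formal charges.

What has to change between the two drawings? N3-O6 forms, N1-H6 forms, and O6-H6 breaks. N1-O5 drops to a single bond. So water is split across the two nitrogen ends, its hydroxyl part going to N3 and its hydrogen to N1. At the saddle point the reacting atoms N1, O5, N3, O6 and H6 form a ring of five atoms.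

How high is the climb to that saddle point, and where were the geometries found? An energy means nothing until its convention is fixed: what follows is electronic energy at B3LYP-D3(BJ)/def2-SVP in the gas phase wherever nothing else is named, with each barrier counted from the separated molecules. On its own geometries the calculation gives a 15.9 kcal/mol barrier in electronic energy above the separated molecules at B3LYP-D3(BJ)/def2-SVP in the gas phase.

A sceptic then asks how much of this figure belongs to the step and how much to the chosen method. The closest change to try is the same functional and basis set with the dispersion correction taken away. As a single point on the same set of optimised structures, the calculation gives a 17.9 kcal/mol barrier in electronic energy above the separated molecules at B3LYP/def2-SVP//B3LYP-D3(BJ)/def2-SVP in the gas phase. For the correction itself, at B3LYP-D3(BJ)/def2-SVP, in electronic energy, the D3(BJ) dispersion term lowers the barrier, counted from the separated molecules, by 2.0 kcal/mol.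

What happens when both functional and basis set are exchanged? One such single-point evaluation gives a 22.9 kcal/mol barrier in electronic energy above the separated molecules at M06-2X/def2-TZVP//B3LYP-D3(BJ)/def2-SVP in the gas phase. Against the home value, going from B3LYP-D3(BJ)/def2-SVP to M06-2X/def2-TZVP//B3LYP-D3(BJ)/def2-SVP, in electronic energy in the gas phase, raises the barrier, counted from the separated molecules, by 7.1 kcal/mol.

And does another functional with that same basis set give the same answer? Here the calculation gives a 21.1 kcal/mol barrier in electronic energy above the separated molecules at ωB97M-V/def2-TZVP//B3LYP-D3(BJ)/def2-SVP in the gas phase. Set beside the starting figure, going from B3LYP-D3(BJ)/def2-SVP to ωB97M-V/def2-TZVP//B3LYP-D3(BJ)/def2-SVP, in electronic energy in the gas phase, raises the barrier, counted from the separated molecules, by 5.2 kcal/mol.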